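What can be read from the drawing before any energy is asked for? The reactant `C[Si](C)(C)/[CH:4]=[CH:9]\[O:8][CH2:3][CH:7]=[CH2:5]` carries a trimethylsilyl group on C4, and C4 is joined by a double bond to C9, which bears the ether oxygen O8. On the other side of O8 hangs an allyl group, C3 to C7 to the terminal methylene C5. In the product `C[Si](C)(C)[C@H:4]([CH2:5][CH:7]=[CH2:3])[CH:9]=[O:8]` the silyl group still sits on C4, which is now a saturated carbon next to an aldehyde. To get there, C4-C5 forms and O8-C3 breaks. C9-O8 rises to a double bond and C4-C9 drops to a single bond. C3-C7 rises to a double bond and C7-C5 drops to a single bond. At the transition state the reacting atoms form a ring of six atoms, a chair.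

How high is the climb, judged from the structures alone? The forecaster reasoned that C4 would take on some negative character as the two fragments part. It thought that silicon could stabilise such a charge on the neighbouring carbon. The barrier was therefore expected to lie slightly under that of an unsubstituted allyl vinyl ether. For the reaction energy, the forecaster argued that the new carbonyl group should make the step clearly downhill. It thought that moving the silicon-bearing carbon from unsaturated to saturated would cost a little of that gain.

Which number is meant by the barrier has to be fixed before one is quoted: what follows is electronic energy at ωB97M-V/def2-TZVP on geometries from B3LYP-D3(BJ)/def2-SVP in the gas phase wherever nothing else is named, with each barrier counted from the reactant at its lowest located minimum. For the saddle point the calculation gives a barrier in electronic energy above the reactant at its lowest located minimum at ωB97M-V/def2-TZVP//B3LYP-D3(BJ)/def2-SVP in the gas phase that comes to 33.0 kcal/mol. On the height of the climb, the blind forecast of 28.0 kcal/mol for the barrier in electronic energy above the reactant at its lowest located minimum at ωB97M-V/def2-TZVP//B3LYP-D3(BJ)/def2-SVP in the gas phase was 5.0 kcal/mol too low. The products come next, with a reaction energy of -17.2 kcal/mol in electronic energy between the separate, relaxed molecules of the two sides at ωB97M-V/def2-TZVP//B3LYP-D3(BJ)/def2-SVP in the gas phase. The blind forecast of -17.0 kcal/mol for the reaction energy in electronic energy between the separate, relaxed molecules of the two sides at ωB97M-V/def2-TZVP//B3LYP-D3(BJ)/def2-SVP in the gas phase was 0.2 kcal/mol too high, which counts as a hit.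

What happens to the same saddle point when the kind of energy is changed? With the vibrations at rest counted in, going from electronic energy to electronic energy with zero-point energy at B3LYP-D3(BJ)/def2-SVP in the gas phase moves the barrier, counted from the reactant at its lowest located minimum, by 0.8 kcal/mol, which counts as about the same. One kind further, going from electronic energy to enthalpy at B3LYP-D3(BJ)/def2-SVP in the gas phase lowers the barrier, counted from the reactant at its lowest located minimum, by 1.5 kcal/mol. Then the harmonic treatment: going from electronic energy to free energy (harmonic, 1 atm) at B3LYP-D3(BJ)/def2-SVP in the gas phase raises the barrier, counted from the reactant at its lowest located minimum, by 1.8 kcal/mol. The soft vibrations are the doubtful part of that treatment, and handling them by the other scheme leads to a barrier in free energy (low modes after Grimme, 1 atm) above the reactant at its lowest located minimum at ωB97M-V/def2-TZVP//B3LYP-D3(BJ)/def2-SVP in the gas phase that comes to 33.7 kcal/mol. The standard state of a free energy for dissolved species is a fixed reference concentration of each species in place of a fixed reference pressure. Quoted for that state, the step has a barrier in free energy (low modes after Grimme, 1 M) above the reactant at its lowest located minimum at ωB97M-V/def2-TZVP//B3LYP-D3(BJ)/def2-SVP in the gas phase that comes to 33.7 kcal/mol.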